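`CC(C)(C)c1cccc([S@H+:7][SiH2-:2])c1`

Notes on one saddle point, for later. Read the structure before anything else. S7 carries three partners as drawn: the aryl ring, H7 and Si2. The ring bears a tert-butyl group meta to the sulfur. Si2 carries two hydrogens of its own besides its bond to S7. The formal charges sit right on the reacting pair, plus on S7 and minus on Si2.

Written out, the step is `CC(C)(C)c1cccc([S@H+:7][SiH2-:2])c1>>CC(C)(C)c1cccc([S:7][SiH3:2])c1`. Reading across the arrow, Si2-H7 forms and S7-H7 breaks. On the right, neither atom carries a formal charge, and silicon holds three hydrogens. The step drawn here, read from left to right, is a shift of a hydrogen from sulfur to silicon in the Lewis adduct of a silylene with a single thiol molecule, the second half of the insertion into the S-H bond, computed in the gas phase.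

The saddle point and the minima on both sides were optimised at B3LYP-D3(BJ)/def2-SVP, in the gas phase. Every other level here is a single point on those geometries. Three things are open. How high is the barrier at each level? What reaction energy does each level give? And how far does each barrier stand from the one at the level of the geometry? Energies are given in electronic energy at B3LYP-D3(BJ)/def2-SVP in the gas phase and a barrier is counted from the reactant at its lowest located minimum, unless something else is named.

Barriers come up now, beginning with the level that found the structures. The step has a barrier that comes to 12.9 kcal/mol in electronic energy above the reactant at its lowest located minimum at B3LYP-D3(BJ)/def2-SVP in the gas phase. The first single point brings a barrier that comes to 14.3 kcal/mol in electronic energy above the reactant at its lowest located minimum at B3LYP/6-31G(d)//B3LYP-D3(BJ)/def2-SVP in the gas phase. Next comes a barrier that comes to 17.2 kcal/mol in electronic energy above the reactant at its lowest located minimum at M06-2X/6-31G(d)//B3LYP-D3(BJ)/def2-SVP in the gas phase. Moving H7 between the two atoms then costs a barrier that comes to 16.2 kcal/mol in electronic energy above the reactant at its lowest located minimum at M06-2X/def2-TZVP//B3LYP-D3(BJ)/def2-SVP in the gas phase. Two single points remain. One of them brings a barrier that comes to 14.9 kcal/mol in electronic energy above the reactant at its lowest located minimum at ωB97X-D/def2-SVP//B3LYP-D3(BJ)/def2-SVP in the gas phase. The other brings a barrier that comes to 14.9 kcal/mol in electronic energy above the reactant at its lowest located minimum at ωB97X-D/6-311+G(d,p)//B3LYP-D3(BJ)/def2-SVP in the gas phase.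

Now the other end of the path, the product `CC(C)(C)c1cccc(S[SiH3])c1` set against the reactant `CC(C)(C)c1cccc([SH+][SiH2-])c1`. In the same order, the step has a reaction energy of -45.9 kcal/mol in electronic energy between the reactant and the product, each at its lowest located minimum at B3LYP-D3(BJ)/def2-SVP in the gas phase. The next line in my notes is a reaction energy of -48.1 kcal/mol in electronic energy between the reactant and the product, each at its lowest located minimum at B3LYP/6-31G(d)//B3LYP-D3(BJ)/def2-SVP in the gas phase. After it stands a reaction energy of -49.0 kcal/mol in electronic energy between the reactant and the product, each at its lowest located minimum at M06-2X/6-31G(d)//B3LYP-D3(BJ)/def2-SVP in the gas phase. Then comes a reaction energy of -48.3 kcal/mol in electronic energy between the reactant and the product, each at its lowest located minimum at M06-2X/def2-TZVP//B3LYP-D3(BJ)/def2-SVP in the gas phase. The step also has a reaction energy of -48.9 kcal/mol in electronic energy between the reactant and the product, each at its lowest located minimum at ωB97X-D/def2-SVP//B3LYP-D3(BJ)/def2-SVP in the gas phase. The closing entry here is a reaction energy of -49.1 kcal/mol in electronic energy between the reactant and the product, each at its lowest located minimum at ωB97X-D/6-311+G(d,p)//B3LYP-D3(BJ)/def2-SVP in the gas phase.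

Back to the saddle point for the gaps, each one taken from the level of the geometry, in the order used for the barriers. Beginning the list, set against B3LYP-D3(BJ)/def2-SVP, B3LYP/6-31G(d)//B3LYP-D3(BJ)/def2-SVP raises the barrier, counted from the reactant at its lowest located minimum, by 1.4 kcal/mol; both barriers are in electronic energy in the gas phase. Next, set against B3LYP-D3(BJ)/def2-SVP, M06-2X/6-31G(d)//B3LYP-D3(BJ)/def2-SVP raises the barrier, counted from the reactant at its lowest located minimum, by 4.3 kcal/mol; both barriers are in electronic energy in the gas phase. Then, set against B3LYP-D3(BJ)/def2-SVP, M06-2X/def2-TZVP//B3LYP-D3(BJ)/def2-SVP raises the barrier, counted from the reactant at its lowest located minimum, by 3.3 kcal/mol; both barriers are in electronic energy in the gas phase. Two entries remain to write down. The first is this: set against B3LYP-D3(BJ)/def2-SVP, ωB97X-D/def2-SVP//B3LYP-D3(BJ)/def2-SVP raises the barrier, counted from the reactant at its lowest located minimum, by 2.0 kcal/mol; both barriers are in electronic energy in the gas phase. And finally, set against B3LYP-D3(BJ)/def2-SVP, ωB97X-D/6-311+G(d,p)//B3LYP-D3(BJ)/def2-SVP raises the barrier, counted from the reactant at its lowest located minimum, by 2.0 kcal/mol; both barriers are in electronic energy in the gas phase.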